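Start with the groups on the atoms that react, as you see them drawn in `N[NH:6][C:4](=O)[CH:1](N)O>>N[CH2:1]O.N[N:6]=[C:4]=O`. C1 bears a hydroxyl group, an amino group and one hydrogen. Its neighbour C4 is a carbonyl carbon, and C4 is joined to N6, the nitrogen that bears H6 and a terminal amino group; you are looking at a hydrazide, `N[NH:6][C:4](=O)[CH:1](N)O`. A carbon-hydrogen bond forms, a carbon-carbon bond breaks, a hydrogen-nitrogen bond breaks and a carbon-nitrogen single bond becomes a double bond: this pattern the step shares with the other members of its class, steps that start from one molecule, all from two public data sets, all recomputed at one level. Membership goes by the changing bonds and by which of them share an atom, not by what else the molecule bears; the largest member has 9 non-hydrogen atoms. Now take your labels and ask which atoms are involved. There are four of them: C1, C4, N6 and H6. What happens to the skeleton? C1-C4 breaks, and that parts the one reactant into two molecules. Where does H6 end up? It starts on N6 and ends on C1: N6-H6 breaks and C1-H6 forms. And what about the remaining pair? N6-C4 rises to a double bond. At the saddle point, those four reacting atoms form a ring of four atoms. What do you have at the end? One product is aminomethanol, `N[CH2:1]O`, in which C1 now bears two hydrogens, with the former H6 as the new one. The other is an amino isocyanate, `N[N:6]=[C:4]=O`, in which C4 bears two double bonds, one to N6 and one to oxygen, and N6 bears no hydrogen. The two barriers are taken from the minimum at the reactant end of the path; one level serves throughout, B3LYP-D3(BJ)/def2-SVP, for geometries and harmonic frequencies too; free energies are for an ideal gas at 1 atm, 298.15 K; in this class one molecule passes through the saddle point. To the electronic barrier are added the changes in zero-point energy and thermal enthalpy and the entropy term, which is minus the temperature times the change in entropy. This step's barrier goes from 92.0 kcal/mol in electronic energy to 85.2 kcal/mol in free energy: by -6.8 kcal/mol. Taken alone the entropy term amounts to -1.1 kcal/mol; with one molecule, translation is kept and rotation nearly so, and what changes is vibration. -5.2 kcal/mol is the median correction over 163 of the class's steps, and -7.4 kcal/mol to -3.5 kcal/mol holds four in five of them; the step told here lies inside that range. With only the electronic barrier of a further step in hand: take off 5.2 kcal/mol, keep 2.2 kcal/mol as margin; at least four of five counted steps lay inside. Here: 92.0 kcal/mol less 5.2 kcal/mol leaves 86.8 kcal/mol, against 85.2 kcal/mol computed: 1.6 kcal/mol apart, inside the margin.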